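Which bonds have to be made, and which broken, in `F[C:9]([CH:8]=[CH2:6])=[CH2:4].C[C:3](C=O)=[CH2:5]>>C[C@:3]1(C=O)[CH2:4][C:9](F)=[CH:8][CH2:6][CH2:5]1`? Two bonds form, C6-C5 and C4-C3, and the drawing shows no atom leaving either molecule. The rest is a reshuffling of the double bonds. C6-C8 drops to a single bond, C9-C4 drops to a single bond, and C5-C3 drops to a single bond, while C8-C9 rises to a double bond. C9 keeps its fluorine, and C3 keeps its methyl and formyl groups. The product has a ring of six carbons: C3, C4, C9, C8, C6 and C5.

The step drawn here, read from left to right, is a Diels-Alder reaction.

The saddle point and the minima on both sides were optimised at B3LYP-D3(BJ)/def2-SVP, in the gas phase. At that saddle point the transition state is exo, and the reacting atoms form a ring of six atoms. A sceptic wants to know what a barrier for this step is worth before quoting one. How high is it at the level that found the structures? What do single points at other levels give on those same structures? And by how much do those numbers differ?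

For the energies, what follows is electronic energy at B3LYP-D3(BJ)/def2-SVP in the gas phase, with each barrier counted from the separated molecules, wherever nothing else is named. The saddle point stands at a 13.4 kcal/mol barrier at B3LYP-D3(BJ)/def2-SVP in the gas phase, in electronic energy, above the separated molecules. A single point on the same structures brings a 22.7 kcal/mol barrier at B3LYP/def2-SVP//B3LYP-D3(BJ)/def2-SVP in the gas phase, in electronic energy, above the separated molecules. Another single point, with a different name for both functional and basis set, brings an 18.9 kcal/mol barrier at ωB97X-D/6-311+G(d,p)//B3LYP-D3(BJ)/def2-SVP in the gas phase, in electronic energy, above the separated molecules.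

What about the two ends of the step, the open molecules on one side and the ring on the other? The calculation finds a reaction energy of -41.7 kcal/mol at B3LYP-D3(BJ)/def2-SVP in the gas phase, in electronic energy, between the separate, relaxed molecules of the two sides. Next comes a reaction energy of -33.2 kcal/mol at B3LYP/def2-SVP//B3LYP-D3(BJ)/def2-SVP in the gas phase, in electronic energy, between the separate, relaxed molecules of the two sides. Then there is a reaction energy of -44.6 kcal/mol at ωB97X-D/6-311+G(d,p)//B3LYP-D3(BJ)/def2-SVP in the gas phase, in electronic energy, between the separate, relaxed molecules of the two sides.

That leaves the last question, the distance between each single point and the barrier of the geometry's own level. Set against B3LYP-D3(BJ)/def2-SVP, B3LYP/def2-SVP//B3LYP-D3(BJ)/def2-SVP raises the barrier, counted from the separated molecules, by 9.3 kcal/mol; both barriers are in electronic energy in the gas phase. For the remaining single point, set against B3LYP-D3(BJ)/def2-SVP, ωB97X-D/6-311+G(d,p)//B3LYP-D3(BJ)/def2-SVP raises the barrier, counted from the separated molecules, by 5.5 kcal/mol; both barriers are in electronic energy in the gas phase.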